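`O=[C:5](O)[O:7][CH:6]=[CH2:2]`

The ring in which everything happens has four atoms: C5, O7, C6 and C2. In the reactant `O=[C:5](O)[O:7][CH:6]=[CH2:2]` three of its sides are already bonds. C5, the carbon of the carboxyl group, is held by O7; O7 is held by C6; and C6 carries a double bond to the methylene end C2. The fourth side, between C2 and C5, is open.

What does the product ask for? In `O=[C:5](O)[CH2:2][CH:6]=[O:7]` the carboxyl carbon sits on C2, and O7 has become the oxygen of an aldehyde group on C6. So C5-C2 forms and C5-O7 breaks. Alongside, C6-O7 rises to a double bond and C6-C2 drops to a single bond. The whole change is `O=[C:5](O)[O:7][CH:6]=[CH2:2]>>O=[C:5](O)[CH2:2][CH:6]=[O:7]`: the carboxyl group travels from the oxygen end of the three-atom chain to its carbon end, and the reacting atoms close into the ring of four at the transition state.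

Three things are open. Does the group travel in a single passage, or does it rest somewhere on the way? Where on the path does the transition state lie? And how high is it?

On the passage itself, the path runs in one stage.

To follow the bonds a measure is needed: the bond orders are of Wiberg's kind, in the IAO basis and the charges are IAO charges. The energies need a convention too: the level is B3LYP-D3(BJ)/def2-SVP in the gas phase and the energies are given in electronic energy, unless something else is named; a barrier is counted from the minimum at the reactant end of the path.

Where is the top? By position, the transition state lies at 45% of the stretch of the path in which the bonds change. Judged by how far the bond changes have come, the transition state is central.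

What does the carboxyl carbon look like there, held between the oxygen and the methylene carbon? The two bonds to watch are those from C5. 45% into the stretch of the path in which the bonds change, the electronic energy at B3LYP-D3(BJ)/def2-SVP in the gas phase stands at 54.5 kcal/mol above the minimum at the reactant end of the path; C5-C2 is 2.05 Å long (bond order 0.41), C5-O7 is 1.71 Å long (0.53).

How high is that, stated as the barrier of the step? The path's own level yields a barrier of 54.5 kcal/mol in electronic energy above the minimum at the reactant end of the path at B3LYP-D3(BJ)/def2-SVP in the gas phase. A single-point energy on the same geometry leaves a barrier of 53.6 kcal/mol in electronic energy above the minimum at the reactant end of the path at ωB97M-V/def2-TZVP//B3LYP-D3(BJ)/def2-SVP in the gas phase.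

When does each of the two bonds at C5 pass the midpoint of its own change? For the bond to oxygen, C5-O7 reaches half of its change at 45% of the stretch of the path in which the bonds change. For the bond to carbon, C5-C2 reaches half of its change at 49% of that stretch.

What remains is the product end of the stretch. The thing to look at is again C5: how long its bond to C2 is there, how much bond order O7 still keeps to it, and where the energy stands. 99% into the stretch of the path in which the bonds change, the electronic energy at B3LYP-D3(BJ)/def2-SVP in the gas phase stands at 6.6 kcal/mol above the minimum at the reactant end of the path; C5-C2 is 1.60 Å long (bond order 0.91), C5-O7 is 2.16 Å long (0.06).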